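On seeing `CO[C:1]1=[C:2](O[Si](C)(C)C)[CH2:8][N:3]=[N:5][CH2:7]1>>CO[C:1]([C:2](O[Si](C)(C)C)=[CH2:8])=[CH2:7].[N:3]#[N:5]`, the forecaster's first thought would be of a ring giving up its two nitrogen atoms as one exceptionally stable fragment.

As drawn, from left to right, this step is a retro-Diels-Alder loss of dinitrogen from a 3,6-dihydropyridazine to a diene.

What do the structures themselves lay down? The reactant is a six-membered ring of four carbon atoms and two nitrogen atoms. One double bond joins C1 to C2 and another joins N3 to N5. C1 carries a methoxy group and C2 a trimethylsilyloxy group. C7 and C8 are the two methylene carbons of the ring: C7 stands between C1 and N5, and C8 stands between C2 and N3. Reading across the arrow, C7-N5 and C8-N3 break, and the two nitrogen atoms leave as dinitrogen. C1-C7 and C8-C2 each rise to a double bond, N3-N5 rises to a triple bond, and C2-C1 drops to a single bond. What stays behind is an open chain of four carbon atoms with an oxygen group on each of its two inner carbons.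

How far should the breaking bonds stretch on the way to the saddle point? The forecaster reasoned that the driving force would be large, given so stable a leaving fragment and a conjugated diene left behind. The forecaster concluded that so strongly exothermic a fragmentation should reach its transition state early. Both carbon-nitrogen bonds should then be clearly lengthened there but far from separated. The forecaster expected the two oxygen groups to differ slightly in their effect, and it reasoned that C7-N5 should stretch a little further than C8-N3.

How high should the barrier be? The forecaster reasoned that both oxygen groups would push electron density into the developing diene. The forecaster argued that this push should lower the barrier against that of the bare ring. The forecaster concluded with one figure for the barrier and with a transition state that would be early rather than central.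

What stands at the saddle point in the calculation? The structure found there has a single imaginary frequency of 539i cm-1, and the path has a single stage.

The next question is the length of each breaking bond, taken one at a time. The path starts from C8-N3 measuring 1.49 Å at the reactant end of the path. The optimised saddle point then has C8-N3 measuring 1.79 Å at the transition state. The forecast of 2.14 Å for C8-N3 is 0.35 Å longer than the calculated value.

The other breaking bond gets the same treatment. The path starts from C7-N5 measuring 1.50 Å at the reactant end of the path. The saddle point then has C7-N5 measuring 1.83 Å at the transition state. The forecast of 2.18 Å for C7-N5 is 0.35 Å longer than the calculated value. Set side by side, C7-N5 at the transition state, 1.83 Å, is longer than C8-N3, 1.79 Å.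

How far have these two bonds come on the way to breaking? The bond orders are of Wiberg's kind, in the IAO basis and the charges are IAO charges, at B3LYP-D3(BJ)/def2-SVP. The saddle point shows C8-N3 with a bond order of 0.63 at the transition state and C7-N5 with a bond order of 0.60. C8-N3 has made 35% of its change in bond order, and C7-N5 has made 38% of its change in bond order. On average the two breaking bonds stand at 37% of their change in bond order. The blind forecast that the transition state would be early holds: the transition state is early.

Do the two bonds keep pace with each other? Along the path C7-N5 and C8-N3 change together, and at the transition state, C7-N5 and C8-N3 are about equally far along. The motion across the saddle point can be asked the same question. Of the stretching of the two breaking bonds in the imaginary mode, C8-N3 makes up 48%, and of the stretching of the two breaking bonds in the imaginary mode, C7-N5 makes up 52%.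

What is happening meanwhile in the rest of the ring? The carbon framework at the saddle point has C8-C2 with a bond order of 1.22 at the transition state and C1-C7 with a bond order of 1.24, beside C2-C1 with a bond order of 1.43. Between the two departing atoms stands N5-N3 with a bond order of 2.32.

Where does the charge sit on the two methylene carbons? The path opens with C8 with a charge of -0.20 e at the reactant end of the path and C7 with a charge of -0.20 e. The saddle point has C8 with a charge of -0.23 e at the transition state and C7 with a charge of -0.26 e. The two nitrogen atoms can be read the same way. They begin with N5 with a charge of -0.10 e at the reactant end of the path and N3 with a charge of -0.10 e, and the saddle point has N5 with a charge of -0.08 e at the transition state and N3 with a charge of -0.08 e.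

What remains is the energy of the step. The level is ωB97M-V/def2-TZVP//B3LYP-D3(BJ)/def2-SVP in the gas phase and the energies are given in enthalpy, unless something else is named; a barrier is counted from the minimum at the reactant end of the path. The step as a whole comes with a -44.0 kcal/mol reaction energy in enthalpy between the minima at the two ends of the path at ωB97M-V/def2-TZVP//B3LYP-D3(BJ)/def2-SVP in the gas phase.

For the climb itself, several methods can be set side by side on one set of structures. On the geometries optimised at B3LYP-D3(BJ)/def2-SVP, the saddle point's and those of the minima on both sides, the barrier in enthalpy above the minimum at the reactant end of the path in the gas phase comes to 8.5 kcal/mol at B3LYP-D3(BJ)/def2-SVP, 10.7 kcal/mol at M06-2X/6-311+G(d,p), 14.2 kcal/mol at ωB97X-D/def2-SVP, 12.5 kcal/mol at ωB97X-D/def2-TZVP and 11.5 kcal/mol at ωB97M-V/def2-TZVP. The blind forecast of 28.0 kcal/mol for the barrier in enthalpy above the minimum at the reactant end of the path at ωB97M-V/def2-TZVP//B3LYP-D3(BJ)/def2-SVP in the gas phase lies 16.5 kcal/mol over the calculated value.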